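Take the reaction as drawn: `C[Se@:3](=[O:4])[CH2:9][CH2:8]c1ccccn1>>C[Se:3][OH:4].c1ccc([CH:8]=[CH2:9])nc1`. Selenium Se3 carries a methyl group and the oxygen O4, and it is bonded to the methylene carbon C9. Next to C9 stands C8, which bears H8 and a pyridine ring, joined at the ring carbon beside the nitrogen. What has to change? H8-O4 forms, while H8-C8 and C9-Se3 break; C8-C9 rises to a double bond and Se3-O4 drops to a single bond. At the transition state the reacting atoms Se3, O4, H8, C8 and C9 form a ring of five atoms. As drawn, from left to right, this step is a selenoxide syn elimination.

Before any number, what might one expect? The forecaster reasoned that the selenium-oxygen double bond was weak and polarised. It thought the oxygen would be basic and the selenium ready to accept the electron pair of the departing carbon-selenium bond. The forecaster judged the carbon-selenium bond to be long and weak. It reasoned that the electron-withdrawing pyridine ring would acidify H8 and stabilise negative character at C8. The forecaster concluded that the step should be facile. For the overall balance one would expect a weak selenium-oxygen double bond and a weak carbon-selenium bond to be traded for a strong oxygen-hydrogen bond and a carbon-carbon pi bond conjugated with the ring. The forecaster concluded that the reaction should run downhill in electronic energy.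

A sceptic first asks what any such number is counted in. Here, energies are given in electronic energy at ωB97M-V/def2-TZVP//B3LYP-D3(BJ)/def2-SVP in the gas phase, unless something else is named, and a barrier is counted from the reactant at its lowest located minimum. Counted that way, the calculation finds a barrier of 21.7 kcal/mol in electronic energy above the reactant at its lowest located minimum at ωB97M-V/def2-TZVP//B3LYP-D3(BJ)/def2-SVP in the gas phase. The blind forecast of 18.0 kcal/mol for the barrier in electronic energy above the reactant at its lowest located minimum at ωB97M-V/def2-TZVP//B3LYP-D3(BJ)/def2-SVP in the gas phase lies 3.7 kcal/mol under the calculated value.

Does that number survive once the molecule vibrates? With zero-point energy the calculation has a barrier of 18.4 kcal/mol in electronic energy with zero-point energy above the reactant at its lowest located minimum at ωB97M-V/def2-TZVP//B3LYP-D3(BJ)/def2-SVP in the gas phase. The enthalpy of activation is the heat content of the transition state minus that of the reactant at constant pressure, with zero-point and thermal energy counted in. For this quantity the calculation arrives at a barrier of 18.2 kcal/mol in enthalpy above the reactant at its lowest located minimum at ωB97M-V/def2-TZVP//B3LYP-D3(BJ)/def2-SVP in the gas phase. What does a free energy say? Next stands a barrier of 18.4 kcal/mol in free energy (harmonic, 1 atm) above the reactant at its lowest located minimum at ωB97M-V/def2-TZVP//B3LYP-D3(BJ)/def2-SVP in the gas phase. And the low modes? Their treatment brings a barrier of 18.3 kcal/mol in free energy (low modes after Grimme, 1 atm) above the reactant at its lowest located minimum at ωB97M-V/def2-TZVP//B3LYP-D3(BJ)/def2-SVP in the gas phase. The standard state remains as a question. The harmonic treatment gives a barrier of 18.4 kcal/mol in free energy (harmonic, 1 M) above the reactant at its lowest located minimum at ωB97M-V/def2-TZVP//B3LYP-D3(BJ)/def2-SVP in the gas phase. The other treatment gives a barrier of 18.3 kcal/mol in free energy (low modes after Grimme, 1 M) above the reactant at its lowest located minimum at ωB97M-V/def2-TZVP//B3LYP-D3(BJ)/def2-SVP in the gas phase.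

From where is all this counted? The minimum at the reactant end of the path is a starting point of its own, and from it the calculation has a barrier of 21.7 kcal/mol in electronic energy above the minimum at the reactant end of the path at ωB97M-V/def2-TZVP//B3LYP-D3(BJ)/def2-SVP in the gas phase.

Where does the step lead? The path closes with a -3.1 kcal/mol reaction energy in electronic energy between the minima at the two ends of the path at ωB97M-V/def2-TZVP//B3LYP-D3(BJ)/def2-SVP in the gas phase. The same two ends carry a -6.6 kcal/mol reaction energy in electronic energy between the minima at the two ends of the path at B3LYP-D3(BJ)/def2-SVP in the gas phase. The final count brings a 2.0 kcal/mol reaction energy in electronic energy between the separate, relaxed molecules of the two sides at ωB97M-V/def2-TZVP//B3LYP-D3(BJ)/def2-SVP in the gas phase. As for the energy of the whole step, the blind forecast of -8.0 kcal/mol for the reaction energy in electronic energy between the separate, relaxed molecules of the two sides at ωB97M-V/def2-TZVP//B3LYP-D3(BJ)/def2-SVP in the gas phase lies 10.0 kcal/mol under the calculated value.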